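`N#Cc1ccc(C[N+:2]([B-:3](F)(F)[CH2:6][CH:9]=[CH2:4])=[CH2:5])cc1`

Six atoms, N2, B3, C6, C9, C4 and C5, close the ring in which the bonds change in `N#Cc1ccc(C[N+:2]([B-:3](F)(F)[CH2:6][CH:9]=[CH2:4])=[CH2:5])cc1>>N#Cc1ccc(C[N:2]([B:3](F)F)[CH2:5][CH2:4][CH:9]=[CH2:6])cc1`. The step drawn here, read from left to right, is a transfer of the allyl group from boron to the imine carbon within the adduct of an allylborane with an imine, over a ring of six, giving an aminoborane. In the reactant, B3 carries two fluorines and the allyl chain through C6. N2 carries B3, a cyanobenzyl group and a double bond to C5. N2 bears the formal positive charge and B3 the formal negative one. C4 is the terminal alkene carbon of the chain. Across the ring, C4-C5 forms and C6-B3 breaks. C9-C6 rises to a double bond. C4-C9 drops to a single bond, and N2-C5 drops to a single bond. In the product both formal charges are gone, and the chain on N2 runs from C5 through C4 to the alkene carbons C9 and C6. At the saddle point the six atoms lie roughly as in the boat form of cyclohexane, not as in its chair form.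

How high is the barrier to this reorganisation? From which point on the energy surface is it counted, and how far does its value move with the level of theory? What follows is electronic energy at ωB97M-V/def2-TZVP on geometries from B3LYP-D3(BJ)/def2-SVP in the gas phase, with each barrier counted from the reactant at its lowest located minimum, wherever nothing else is named. On this count, the step has a barrier that comes to 15.8 kcal/mol above the reactant at its lowest located minimum, in electronic energy at ωB97M-V/def2-TZVP//B3LYP-D3(BJ)/def2-SVP in the gas phase.

The count can also start elsewhere on the path. The same saddle point then has a barrier that comes to 14.7 kcal/mol above the minimum at the reactant end of the path, in electronic energy at ωB97M-V/def2-TZVP//B3LYP-D3(BJ)/def2-SVP in the gas phase.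

What do other levels make of the same structures? On the geometries optimised at B3LYP-D3(BJ)/def2-SVP, the saddle point's and those of the minima on both sides, the barrier in electronic energy above the reactant at its lowest located minimum in the gas phase comes to 10.9 kcal/mol at B3LYP-D3(BJ)/def2-SVP, 14.4 kcal/mol at M06-2X/6-311+G(d,p), 11.2 kcal/mol at PBE0-D3(BJ)/def2-TZVP, 15.2 kcal/mol at ωB97X-D/6-311+G(d,p) and 15.8 kcal/mol at ωB97M-V/def2-TZVP. The level of the geometries serves as the reference for three comparisons. With B3LYP-D3(BJ)/def2-SVP as the reference, M06-2X/6-311+G(d,p)//B3LYP-D3(BJ)/def2-SVP gives a barrier, counted from the reactant at its lowest located minimum, that is 3.5 kcal/mol higher, in electronic energy in the gas phase. In the second comparison, with B3LYP-D3(BJ)/def2-SVP as the reference, PBE0-D3(BJ)/def2-TZVP//B3LYP-D3(BJ)/def2-SVP moves the barrier, counted from the reactant at its lowest located minimum, by no more than 0.3 kcal/mol, in electronic energy in the gas phase: the two values count as about the same. In the third, with B3LYP-D3(BJ)/def2-SVP as the reference, ωB97X-D/6-311+G(d,p)//B3LYP-D3(BJ)/def2-SVP gives a barrier, counted from the reactant at its lowest located minimum, that is 4.3 kcal/mol higher, in electronic energy in the gas phase.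

Where does the step lead? The step closes with a reaction energy of -26.5 kcal/mol between the minima at the two ends of the path, in electronic energy at ωB97M-V/def2-TZVP//B3LYP-D3(BJ)/def2-SVP in the gas phase. It also carries a reaction energy of -26.1 kcal/mol between the minima at the two ends of the path, in electronic energy at B3LYP-D3(BJ)/def2-SVP in the gas phase.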